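As drawn in `[CH:3]#[N+:4][CH2-:9].Clc1ccccc1C[C:7]#[CH:5]>>Clc1ccccc1C[C:7]1=[CH:5][CH2:9][N:4]=[CH:3]1`, C3 bears one hydrogen and is triple-bonded to N4, which carries the formal positive charge, while C9 is a methylene end with the formal negative charge, bonded to N4. On the other partner, C5 is the terminal alkyne carbon with its hydrogen, and C7 bears a methylene group that links it to a benzene ring with a chlorine on the neighbouring ring carbon. As drawn, from left to right, this step is a 1,3-dipolar cycloaddition of a nitrile ylide to an alkyne. Two bonds form, C3-C7 and C9-C5. The product holds a five-membered ring with one nitrogen. C7-C5, a triple bond in the alkyne, is a double bond in that ring, and so is C3-N4, drawn as a triple bond in the ylide.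

The saddle point of this step and the minima on both sides were optimised at B3LYP-D3(BJ)/def2-SVP, and every other level here is a single point on those geometries. How high is the barrier at each level, and how far does the number differ from one level to the next? In what comes, energies are given in electronic energy at B3LYP-D3(BJ)/def2-SVP in the gas phase and a barrier is counted from the separated molecules, unless something else is named. Take the basis set alone: in electronic energy in the gas phase, the change from B3LYP-D3(BJ)/def2-SVP to B3LYP-D3(BJ)/def2-TZVP//B3LYP-D3(BJ)/def2-SVP raises the barrier, counted from the separated molecules, by 1.5 kcal/mol. With the basis set of the optimisation and another functional, in electronic energy in the gas phase, the change from B3LYP-D3(BJ)/def2-SVP to PBE0-D3(BJ)/def2-SVP//B3LYP-D3(BJ)/def2-SVP lowers the barrier, counted from the separated molecules, by 1.1 kcal/mol. With another functional and another basis set at once, in electronic energy in the gas phase, the change from B3LYP-D3(BJ)/def2-SVP to ωB97M-V/def2-TZVP//B3LYP-D3(BJ)/def2-SVP raises the barrier, counted from the separated molecules, by 2.3 kcal/mol. On the basis set of the optimisation, a fourth functional completes the series: in electronic energy in the gas phase, the change from B3LYP-D3(BJ)/def2-SVP to ωB97X-D/def2-SVP//B3LYP-D3(BJ)/def2-SVP raises the barrier, counted from the separated molecules, by 2.3 kcal/mol. And the barriers themselves? One set of structures, the saddle point and the minima on both sides as optimised at B3LYP-D3(BJ)/def2-SVP, gives a barrier in electronic energy above the separated molecules in the gas phase of 5.9 kcal/mol at B3LYP-D3(BJ)/def2-SVP, 7.4 kcal/mol at B3LYP-D3(BJ)/def2-TZVP, 4.8 kcal/mol at PBE0-D3(BJ)/def2-SVP, 8.2 kcal/mol at ωB97M-V/def2-TZVP and 8.2 kcal/mol at ωB97X-D/def2-SVP.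

How large is the reaction energy at each level? The optimisation's own level yields a reaction energy of -92.7 kcal/mol at B3LYP-D3(BJ)/def2-SVP in the gas phase, in electronic energy, between the separate, relaxed molecules of the two sides. Single points on those structures give a reaction energy of -87.5 kcal/mol at B3LYP-D3(BJ)/def2-TZVP//B3LYP-D3(BJ)/def2-SVP in the gas phase, in electronic energy, between the separate, relaxed molecules of the two sides and a reaction energy of -103.3 kcal/mol at PBE0-D3(BJ)/def2-SVP//B3LYP-D3(BJ)/def2-SVP in the gas phase, in electronic energy, between the separate, relaxed molecules of the two sides. The two remaining levels come out with a reaction energy of -95.4 kcal/mol at ωB97M-V/def2-TZVP//B3LYP-D3(BJ)/def2-SVP in the gas phase, in electronic energy, between the separate, relaxed molecules of the two sides and a reaction energy of -100.2 kcal/mol at ωB97X-D/def2-SVP//B3LYP-D3(BJ)/def2-SVP in the gas phase, in electronic energy, between the separate, relaxed molecules of the two sides.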